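Drawn as `c1(cc(nc(-c2occc2)c1)-c1sccc1)-c1c[cH:4][c:1](o1)Cl.F[C:3](F)F>>F[C:3](F)(F)[C@H:4]1C=C(O[C:1]1Cl)c1cc(-c2sccc2)nc(c1)-c1occc1`, the substrate has a five-membered ring with one oxygen atom. C1 carries the chlorine and is bonded to the ring oxygen, while its neighbour C4 carries a hydrogen. A pyridine ring, itself bearing a furan ring and a thiophene ring, stands on the other carbon bonded to the ring oxygen. The drawing shows an attack of a small carbon radical on a carbon of a five-membered aromatic ring. The one bond that forms is C4-C3, and none breaks. In the drawn product, C1-C4 turns into a single bond, C4 carries the trifluoromethyl group beside its hydrogen, and C1 keeps its chlorine and holds the unpaired electron.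

From these structures, the forecaster reasoned that the trifluoromethyl radical would be strongly electrophilic and would form a strong bond to carbon. It reasoned that the furan ring would match this radical through polar charge transfer. The forecaster judged that the unpaired electron on C1 would gain only lone-pair stabilization from oxygen and chlorine. It expected no allyl-type delocalization into the ring and the aryl group. The forecaster concluded that the barrier should lie somewhat above that of an ordinary electron-rich alkene. It also expected an early transition state, with the forming C4-C3 bond remaining long.

The optimised saddle point shows C4-C3 at 2.18 Å in the transition structure, set against C4-C3 at 1.53 Å at the path's end. As to the new bond, the blind guess of 2.30 Å for C4-C3 at the saddle lay 0.12 Å too long. For the ring bond, the computation shows C1-C4 of length 1.35 Å in the path's first minimum, C1-C4 at 1.38 Å at the saddle point and C1-C4 at 1.50 Å at the end of the path.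

What remains is the height of the step. Gas-phase electronic energy is meant, measured from the separate molecules. The origin of the structures and energies is OrbMol v2 (a neural network potential). The addition faces a barrier that comes to 4.6 kcal/mol. The blind guess of 5.0 kcal/mol for the barrier proved 0.4 kcal/mol too high. The balance of the step is a -23.4 kcal/mol reaction energy between the isolated, relaxed molecules of both sides. The path began from a single initial conformer. The potential mimics ωB97M-V with def2-TZVPD. To agree with DFT on like steps, the energy of the separated reactants was raised by four tenths of a kcal/mol.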